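Question: how does the reaction `FC(F)c1ccc([C:7]#[N+:3][S-:9])cc1.Cl[C:1]#[CH:4]>>FC(F)c1ccc(-[c:7]2[n:3][s:9][c:1](Cl)[cH:4]2)cc1` run from its two partners to its product, and where on that path does the transition state lie?

Answer: Two bonds have to be made, C7-C4 and S9-C1, and every atom of both partners stands in the product as drawn. Nothing has to leave: C7 and N3 share a triple bond on the left, C4 and C1 share another, and on the right each of these pairs is a bond inside a ring. The partner `FC(F)c1ccc([C:7]#[N+:3][S-:9])cc1` has a benzene ring bearing a difluoromethyl group, and that benzene ring stands on C7. N3 sits between C7 and S9, with the positive formal charge on N3 and the negative one on S9. The partner `[CH:4]#[C:1]Cl` has chlorine on C1 and hydrogen on C4. The product `FC(F)c1ccc(-[c:7]2[cH:4][c:1](Cl)[s:9][n:3]2)cc1` holds a five-membered ring of one sulfur, one nitrogen and three carbons. Read around that ring, the atoms run C7, N3, S9, C1, C4 and back to C7, so chlorine stands on the carbon bonded to sulfur.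

The step drawn here, read from left to right, is a 1,3-dipolar cycloaddition of a nitrile sulfide to an alkyne.

The structures alone leave open how high the climb is, where the transition state lies on the path and how far the two forming bonds have come there. Energies are given in electronic energy at B3LYP-D3(BJ)/def2-SVP in the gas phase, unless something else is named, and a barrier is counted from the complex of the two partners, and bond orders are Wiberg bond orders in the IAO basis.

How high is the barrier? The calculation gives a 15.1 kcal/mol barrier in electronic energy above the complex of the two partners at B3LYP-D3(BJ)/def2-SVP in the gas phase. Beside it stands a 16.6 kcal/mol barrier in electronic energy above the complex of the two partners at ωB97M-V/def2-TZVP//B3LYP-D3(BJ)/def2-SVP in the gas phase.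

Where does the transition state lie? The transition state comes at 22% of the stretch of the path in which the bonds change. The atoms to watch there are C7, C4, S9 and C1, and at 22% of the stretch of the path in which the bonds change the electronic energy at B3LYP-D3(BJ)/def2-SVP in the gas phase is 15.1 kcal/mol above the complex of the two partners, with C7-C4 at 2.31 Å (bond order 0.22), S9-C1 at 2.77 Å (0.20).

How far have C7-C4 and S9-C1 come at the transition state? The two forming bonds have made 18% of their change in bond order at the transition state, on average: by that measure (under 40% early, over 60% late) it is early; where it lies on the way, in per cent of the stretch, is another measure.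

The bonds to read next are again C7-C4 and S9-C1, and at 50% of the stretch of the path in which the bonds change the electronic energy at B3LYP-D3(BJ)/def2-SVP in the gas phase is 1.6 kcal/mol below the complex of the two partners, with C7-C4 at 1.91 Å (bond order 0.71), S9-C1 at 2.50 Å (0.58). The point at 50% of that stretch is not the path's end: its energy stands 76.4 kcal/mol above the minimum at the product end of the path. The step comes out with a -78.0 kcal/mol reaction energy in electronic energy between the minima at the two ends of the path at B3LYP-D3(BJ)/def2-SVP in the gas phase. This step's reaction energy is better taken from ωB97M-V/def2-TZVP, which on the same geometries gives -87.1 kcal/mol.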